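Take this reaction as drawn: `Fc1ccccc1[C@H:8]([CH:6]=[CH2:2])[O:7][C:9]#[N:3]>>Fc1ccccc1/[CH:8]=[CH:6]/[CH2:2][N:3]=[C:9]=[O:7]`. What sits on the reacting atoms? Start at C8 in the reactant, `[CH2:2]=[CH:6][C@H:8]([O:7][C:9]#[N:3])c1ccccc1F`. C8 carries one hydrogen, an aromatic ring and O7, and it is also joined to C6, the inner carbon of a vinyl group. The aromatic ring is a benzene ring with a fluorine atom on the ring carbon next to the one bonded to C8: an ortho-fluorophenyl group. C6 carries one hydrogen. C2, at the end of the vinyl group, is a methylene carbon with two hydrogens. And on the far side of O7? There stands C9, the carbon of a cyano group, with N3 as its nitrogen, and neither of these two atoms bears anything else. Hydrogens aside, then, the ortho-fluorophenyl group on C8 is the one substituent on the whole reacting chain. C8 also has four different groups around it, and the reactant is drawn as a single stereoisomer at that carbon.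

The step drawn here, read from left to right, is a [3,3]-sigmatropic rearrangement of an allylic cyanate or thiocyanate to an isocyanate or isothiocyanate.

What happens to the atoms, bond by bond? One bond forms and one breaks. N3-C2 forms: the nitrogen of the cyano group becomes attached to the methylene end of the vinyl group. O7-C8 breaks: the oxygen comes off the carbon that bears the aromatic ring. Four further bonds change their order. C9-O7 rises to a double bond, and N3-C9 goes from a triple bond to a double bond, which turns the cyano group and its oxygen into an isocyanate group with C9 in the middle. C8-C6 rises to a double bond, and C6-C2 drops to a single bond, which moves the alkene along the chain.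

What do you have in the product, `[O:7]=[C:9]=[N:3][CH2:2]/[CH:6]=[CH:8]/c1ccccc1F`? C8 is now an alkene carbon, still holding its hydrogen and its ortho-fluorophenyl group, and it is no longer a stereocentre. C2 is a methylene carbon between C6 and N3. How are the reacting atoms arranged on the way there? At the saddle point they form a ring of six atoms: C2, C6, C8, O7, C9 and N3.

At B3LYP-D3(BJ)/def2-SVP in the gas phase: electronic energies, counted from the minimum at the reactant end of the path; a bond's progress is the share made of its change in Wiberg bond order between the path's two ends. The barrier comes to 9.4 kcal/mol, the reaction energy to -34.6 kcal/mol. The saddle point in numbers: N3-C2 2.68 Å (bond order 0.10) and O7-C8 1.99 Å (bond order 0.36). At the saddle point the two forming and breaking bonds have come 34% of their way on the mean; its class, 162 steps computed alike, has a median of 38%, with eight of ten from 34% to 41%: this step lies at the lower edge of that span. These steps split at their median reaction energy, -29.8 kcal/mol: the more downhill half has its saddle points at a median of 36%, the other half at 40%: in this class the bonds have come less far at the saddle points of the more downhill steps; this step is of the more downhill half. Three classes, computed alike and ordered by their median reaction energies, each with that median and, behind it, the median of how far the bonds have come at its saddle points: 65 steps of the kind a loss of carbon dioxide from a dioxazolone to an isocyanate (the Lossen type): -46.0 kcal/mol, 45%; this step's own class, 162 steps: -29.8 kcal/mol, 38%; 382 steps of the kind an azide-tetrazole ring closure: +0.9 kcal/mol, 36%. For steps of this kind the more reliable ωB97M-V/def2-TZVP puts the reaction energy about 6 kcal/mol higher than B3LYP-D3(BJ)/def2-SVP does, which would make it about -29 kcal/mol for this step. ωB97M-V/def2-TZVP also gives this step a barrier of 15.0 kcal/mol. At ωB97M-V/def2-TZVP the median reaction energy for this step's class would be about -24 kcal/mol in place of -29.8 kcal/mol. At ωB97M-V/def2-TZVP the median reaction energy for the azide-tetrazole ring closure would be about -5 kcal/mol in place of +0.9 kcal/mol, so over half of the steps counted for it are downhill, not uphill.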